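Student: how far does the barrier of this cycloaddition depend on the level of theory at which it is evaluated?

Tutor: Let us begin with the two molecules as they are drawn. The first is `CC[C:8](C)=[N+:7]=[N-:9]`. Its carbon C8 carries an ethyl group and a methyl group and is doubly bonded to N7, which bears the formal positive charge; the terminal N9 bears the negative one. The second is `C[C:6]#[C:4]CO`, an alkyne in which C6 carries a methyl group and C4 a hydroxymethyl group.

The product is `CC[C@:8]1(C)[N:7]=[N:9][C:6](C)=[C:4]1CO`. Reading the labels across, C8-C4 forms and N9-C6 forms, so a ring is closed between the two molecules. In the drawn structures C8-N7 drops to a single bond, and the triple bond C4-C6 is left as a double bond inside the ring. C8 now holds four different neighbours, namely ethyl, methyl, N7 and C4, and is a stereocentre. At the saddle point the reacting atoms C8, N7, N9, C6 and C4 form a ring of five atoms.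

The saddle point and the minima on both sides were optimised at B3LYP-D3(BJ)/def2-SVP, and every other level is a single point on those geometries. Two things are open. How high is the barrier at each level? And what reaction energy does each level give?

A convention comes before any energy: energies are given in electronic energy at B3LYP-D3(BJ)/def2-SVP in the gas phase, unless something else is named, and a barrier is counted from the separated molecules.

Now the barriers. For this step, on the geometries optimised at B3LYP-D3(BJ)/def2-SVP, the saddle point's and those of the minima on both sides, the barrier in electronic energy above the separated molecules in the gas phase comes to 9.5 kcal/mol at B3LYP-D3(BJ)/def2-SVP, 12.4 kcal/mol at ωB97X-D/6-311+G(d,p) and 14.6 kcal/mol at ωB97X-D/def2-TZVP.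

The reaction energies come next, in the same order of levels. The geometry's own level yields a -58.2 kcal/mol reaction energy in electronic energy between the separate, relaxed molecules of the two sides at B3LYP-D3(BJ)/def2-SVP in the gas phase. The next level returns a -61.7 kcal/mol reaction energy in electronic energy between the separate, relaxed molecules of the two sides at ωB97X-D/6-311+G(d,p)//B3LYP-D3(BJ)/def2-SVP in the gas phase. The third level has a -58.9 kcal/mol reaction energy in electronic energy between the separate, relaxed molecules of the two sides at ωB97X-D/def2-TZVP//B3LYP-D3(BJ)/def2-SVP in the gas phase.

What remains is each shift of the barrier against the geometry's own level. Going from B3LYP-D3(BJ)/def2-SVP to ωB97X-D/6-311+G(d,p)//B3LYP-D3(BJ)/def2-SVP, in electronic energy in the gas phase, raises the barrier, counted from the separated molecules, by 2.9 kcal/mol. Going from B3LYP-D3(BJ)/def2-SVP to ωB97X-D/def2-TZVP//B3LYP-D3(BJ)/def2-SVP, in electronic energy in the gas phase, raises the barrier, counted from the separated molecules, by 5.1 kcal/mol.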